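`Clc1ccc([C:4](=[O:5])[SiH3:8])cc1`

As drawn, C4 carries three groups: the doubly bonded oxygen O5, a silicon atom Si8 with three hydrogens, and a six-membered benzene ring. On that ring a chlorine atom stands para to the ring carbon that bears C4. The reaction as drawn is `Clc1ccc([C:4](=[O:5])[SiH3:8])cc1>>Clc1ccc([C:4][O:5][SiH3:8])cc1`. The step drawn here, read from left to right, is a 1,2-shift of silicon from carbon to oxygen in an acylsilane. Reading the two sides, Si8-O5 forms and Si8-C4 breaks in the same step, and C4-O5 drops to a single bond. On the right, C4 is joined only to the ring and to O5, and Si8 sits on O5.

From the structures one would expect silicon's affinity for oxygen to favour the shift. The forecaster reasoned that making a carbene would be costly, and it expected the step to be clearly uphill. It thought that donation from O5 and conjugation with the ring would soften that penalty without removing it. The forecaster pictured a three-membered arrangement with Si8 bridging C4 and O5, and it judged that silicon would accommodate such bridging reasonably well. The saddle point was expected to lie above the product, with a late, product-like character.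

How high does the saddle point stand? Energies are given in electronic energy at ωB97M-V/def2-TZVP//B3LYP-D3(BJ)/def2-SVP in the gas phase, unless something else is named, and a barrier is counted from the reactant at its lowest located minimum. The calculation arrives at a barrier in electronic energy above the reactant at its lowest located minimum at ωB97M-V/def2-TZVP//B3LYP-D3(BJ)/def2-SVP in the gas phase that comes to 28.2 kcal/mol. Concerning the height of the saddle point, the blind forecast of 33.0 kcal/mol for the barrier in electronic energy above the reactant at its lowest located minimum at ωB97M-V/def2-TZVP//B3LYP-D3(BJ)/def2-SVP in the gas phase was 4.8 kcal/mol too high.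

The reactant end of the path offers a starting point of its own. Counted from there, the calculation yields a barrier in electronic energy above the minimum at the reactant end of the path at ωB97M-V/def2-TZVP//B3LYP-D3(BJ)/def2-SVP in the gas phase that comes to 28.2 kcal/mol.

The level of theory is the next thing to vary. Across four levels, the barrier in electronic energy above the reactant at its lowest located minimum in the gas phase, always with the saddle point and the minima on both sides as optimised at B3LYP-D3(BJ)/def2-SVP, comes to 34.9 kcal/mol at B3LYP-D3(BJ)/def2-SVP, 32.9 kcal/mol at M06-2X/6-311+G(d,p), 30.7 kcal/mol at PBE0-D3(BJ)/def2-TZVP and 28.2 kcal/mol at ωB97M-V/def2-TZVP. Two shifts take the level of the geometries as their reference. Set against B3LYP-D3(BJ)/def2-SVP, M06-2X/6-311+G(d,p)//B3LYP-D3(BJ)/def2-SVP lowers the barrier, counted from the reactant at its lowest located minimum, by 2.0 kcal/mol, both in electronic energy in the gas phase. Set against B3LYP-D3(BJ)/def2-SVP, PBE0-D3(BJ)/def2-TZVP//B3LYP-D3(BJ)/def2-SVP lowers the barrier, counted from the reactant at its lowest located minimum, by 4.2 kcal/mol, both in electronic energy in the gas phase.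

What remains is where the step leads, namely to the structure `[SiH3]O[C]c1ccc(Cl)cc1`. The step shows a reaction energy in electronic energy between the minima at the two ends of the path at B3LYP-D3(BJ)/def2-SVP in the gas phase that comes to 32.4 kcal/mol. It also shows a reaction energy in electronic energy between the minima at the two ends of the path at ωB97M-V/def2-TZVP//B3LYP-D3(BJ)/def2-SVP in the gas phase that comes to 25.9 kcal/mol. The calculation adds a reaction energy in electronic energy between the separate, relaxed molecules of the two sides at ωB97M-V/def2-TZVP//B3LYP-D3(BJ)/def2-SVP in the gas phase that comes to 25.9 kcal/mol. The blind forecast of 22.0 kcal/mol for the reaction energy in electronic energy between the separate, relaxed molecules of the two sides at ωB97M-V/def2-TZVP//B3LYP-D3(BJ)/def2-SVP in the gas phase was 3.9 kcal/mol too low.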